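`CC[C@@H:1](CC(=O)OC)[C:7](=O)[N:2]=[N+:9]=[N-:6]`

I look at the drawn molecule and start at C1. It carries a hydrogen, an ethyl group, a methylene arm ending in the ester group, and C7. C7 is a carbonyl carbon. It also holds the azide chain, which runs from N2 through N9 to N6. The step as drawn is `CC[C@@H:1](CC(=O)OC)[C:7](=O)[N:2]=[N+:9]=[N-:6]>>CC[C@@H:1](CC(=O)OC)[N:2]=[C:7]=O.[N:9]#[N:6]`. As drawn, from left to right, this step is a Curtius rearrangement.

I read the two sides against each other. C1-C7 breaks and C1-N2 forms. N2-N9 breaks as well. C7-N2 rises to a double bond. N9-N6 rises to a triple bond, and N9 and N6 leave as a molecule of nitrogen. The ethyl group and the ester group stay as drawn.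

Now I fix the ground I stand on. The saddle point and the minima on both sides were optimised at B3LYP-D3(BJ)/def2-SVP. Every other level here is a single point on those geometries. So I have three questions. What happens to the barrier when I leave the geometry's own level? How high is it at each level? And what separates the two sides in energy at each one?

Barriers are counted from the reactant at its lowest located minimum; unless something else is named they are given in electronic energy, in the gas phase, at B3LYP-D3(BJ)/def2-SVP.

I take the shifts ahead of the barriers. I start with the level whose name differs from the geometry's own only in the basis set. Set against B3LYP-D3(BJ)/def2-SVP, B3LYP-D3(BJ)/def2-TZVP//B3LYP-D3(BJ)/def2-SVP lowers the barrier, counted from the reactant at its lowest located minimum, by 5.9 kcal/mol, both in electronic energy in the gas phase. Now I change the other part of the name and keep the basis set. Set against B3LYP-D3(BJ)/def2-SVP, ωB97X-D/def2-SVP//B3LYP-D3(BJ)/def2-SVP raises the barrier, counted from the reactant at its lowest located minimum, by 2.5 kcal/mol, both in electronic energy in the gas phase. One level remains, and its name differs in both parts. Set against B3LYP-D3(BJ)/def2-SVP, ωB97X-D/6-311+G(d,p)//B3LYP-D3(BJ)/def2-SVP lowers the barrier, counted from the reactant at its lowest located minimum, by 4.5 kcal/mol, both in electronic energy in the gas phase.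

Now the barriers themselves, in the same order. My starting figure is a barrier in electronic energy above the reactant at its lowest located minimum at B3LYP-D3(BJ)/def2-SVP in the gas phase that comes to 35.1 kcal/mol. Next I write down a barrier in electronic energy above the reactant at its lowest located minimum at B3LYP-D3(BJ)/def2-TZVP//B3LYP-D3(BJ)/def2-SVP in the gas phase that comes to 29.2 kcal/mol. Then comes a barrier in electronic energy above the reactant at its lowest located minimum at ωB97X-D/def2-SVP//B3LYP-D3(BJ)/def2-SVP in the gas phase that comes to 37.6 kcal/mol. The fourth entry is a barrier in electronic energy above the reactant at its lowest located minimum at ωB97X-D/6-311+G(d,p)//B3LYP-D3(BJ)/def2-SVP in the gas phase that comes to 30.6 kcal/mol.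

The last question concerns the two sides, and I keep the order of levels. I begin with a reaction energy in electronic energy between the separate, relaxed molecules of the two sides at B3LYP-D3(BJ)/def2-SVP in the gas phase that comes to -44.9 kcal/mol. Beside it I put a reaction energy in electronic energy between the separate, relaxed molecules of the two sides at B3LYP-D3(BJ)/def2-TZVP//B3LYP-D3(BJ)/def2-SVP in the gas phase that comes to -48.9 kcal/mol. Then I note a reaction energy in electronic energy between the separate, relaxed molecules of the two sides at ωB97X-D/def2-SVP//B3LYP-D3(BJ)/def2-SVP in the gas phase that comes to -46.7 kcal/mol. I close the list with a reaction energy in electronic energy between the separate, relaxed molecules of the two sides at ωB97X-D/6-311+G(d,p)//B3LYP-D3(BJ)/def2-SVP in the gas phase that comes to -51.1 kcal/mol.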